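Start with the bonds that change in `O=[C:1]=[C:6](Cl)Cl.FC(F)(F)C[C:8]#[CH:4]>>O=[C:1]1[C:6](Cl)(Cl)[CH:4]=[C:8]1CC(F)(F)F`. C6-C4 and C1-C8 have to be made. Is anything broken outright? No atom leaves, and every atom on the left stands in the one product on the right. C6-C1, a double bond on the left, drops to a single bond. C8-C4, the triple bond of the alkyne, stands as a double bond in the product. What does that give you? The product has a four-membered ring of C1, C6, C4 and C8. C1 keeps its oxygen, C6 keeps both chlorines, C4 keeps its hydrogen, and C8 keeps the methylene that carries the trifluoromethyl group.

As drawn, from left to right, this step is a [2+2] cycloaddition of a ketene with an alkyne to a cyclobutenone.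

You can draw all of that with a pencil. What you cannot draw is the energy of the path between the two sides. The saddle point and the minima on both sides were optimised once, at B3LYP-D3(BJ)/def2-SVP in gas phase. Every other level you meet here is a single point on those same structures. Two questions stay open. How high is the barrier at each level? And how far apart do the numbers lie from one level to the next?

For the energies, unless something else is named, barriers are counted from the separated molecules and given in electronic energy, in the gas phase, at B3LYP-D3(BJ)/def2-SVP. Your starting point is a 13.9 kcal/mol barrier at B3LYP-D3(BJ)/def2-SVP in the gas phase, in electronic energy, above the separated molecules. Now the single points. The first of them gives a 20.3 kcal/mol barrier at B3LYP/def2-SVP//B3LYP-D3(BJ)/def2-SVP in the gas phase, in electronic energy, above the separated molecules. Next comes a 12.1 kcal/mol barrier at B3LYP-D3(BJ)/6-31G(d)//B3LYP-D3(BJ)/def2-SVP in the gas phase, in electronic energy, above the separated molecules. And with another functional and another basis set, you read a 19.1 kcal/mol barrier at M06-2X/6-311+G(d,p)//B3LYP-D3(BJ)/def2-SVP in the gas phase, in electronic energy, above the separated molecules.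

What about the two ends of the step, the separate molecules on the left and the product on the right? The level of the structures has a reaction energy of -57.9 kcal/mol at B3LYP-D3(BJ)/def2-SVP in the gas phase, in electronic energy, between the separate, relaxed molecules of the two sides. The first single point gives a reaction energy of -52.1 kcal/mol at B3LYP/def2-SVP//B3LYP-D3(BJ)/def2-SVP in the gas phase, in electronic energy, between the separate, relaxed molecules of the two sides. Next comes a reaction energy of -60.7 kcal/mol at B3LYP-D3(BJ)/6-31G(d)//B3LYP-D3(BJ)/def2-SVP in the gas phase, in electronic energy, between the separate, relaxed molecules of the two sides. The last one gives a reaction energy of -55.3 kcal/mol at M06-2X/6-311+G(d,p)//B3LYP-D3(BJ)/def2-SVP in the gas phase, in electronic energy, between the separate, relaxed molecules of the two sides.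

Now put each single point beside your starting barrier. How large is each shift, and which way does it go? With B3LYP-D3(BJ)/def2-SVP as the reference, B3LYP/def2-SVP//B3LYP-D3(BJ)/def2-SVP gives a barrier, counted from the separated molecules, that is 6.4 kcal/mol higher, in electronic energy in the gas phase. For the next level, with B3LYP-D3(BJ)/def2-SVP as the reference, B3LYP-D3(BJ)/6-31G(d)//B3LYP-D3(BJ)/def2-SVP gives a barrier, counted from the separated molecules, that is 1.8 kcal/mol lower, in electronic energy in the gas phase. And for the last, with B3LYP-D3(BJ)/def2-SVP as the reference, M06-2X/6-311+G(d,p)//B3LYP-D3(BJ)/def2-SVP gives a barrier, counted from the separated molecules, that is 5.2 kcal/mol higher, in electronic energy in the gas phase.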